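Start with what you can read off the drawing, `CC(=O)[N-:8]/[N+:3](C)=[N:4]/C.C/[CH:9]=[CH:5]/CC#N>>CC(=O)[N:8]1[N:3](C)[N:4](C)[C@@H:9](C)[C@@H:5]1CC#N`: an acetyl group sits on N8, a methyl group on N3 and another methyl group on N4, while C9 carries a methyl group and C5 a cyanomethyl group. As drawn, from left to right, this step is a 1,3-dipolar cycloaddition of an azimine to an alkene.

What is each molecule, then? The azimine is an open chain of three nitrogens, N8, N3 and N4. N8 bears the formal negative charge and is joined by a single bond to N3, which bears the formal positive charge. N3 is in turn double-bonded to N4. The carbonyl carbon of the acetyl group stands directly on N8, so the negatively charged end of the chain is an acylated nitrogen. The alkene is a nitrile with an internal double bond, C9-C5, drawn trans; a methylene stands between C5 and the cyano group.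

Which atoms meet? The two ends of the nitrogen chain meet the two ends of the double bond. The methyl-bearing C9 goes to the methyl-bearing N4, and the cyanomethyl-bearing C5 goes to the acetyl-bearing N8. Two bonds form: N4-C9 and N8-C5. N4-N3 drops to a single bond, and C9-C5 drops to a single bond. The transition state linking these structures has the exo shape.

And what is new in the product? You now have a saturated five-membered ring of three nitrogens and two carbons, both formal charges are gone, and C9 and C5 are stereocentres, drawn with defined configuration.

On geometries from B3LYP-D3(BJ)/def2-SVP throughout: electronic energies in the gas phase, with barriers from the separated molecules. +6.7 kcal/mol: by so much this step's barrier moves from B3LYP-D3(BJ)/def2-SVP, 5.5 kcal/mol, to B3LYP-D3(BJ)/def2-TZVP, 12.2 kcal/mol. Its class, 154 steps computed alike, has a median of +6.4 kcal/mol for that change, with eight of ten from +4.5 kcal/mol to +7.8 kcal/mol: this step lies inside that span. For a next step of this class computed alike: add the class's median to the barrier at B3LYP-D3(BJ)/def2-SVP and allow for 1.9 kcal/mol: so near the sum came to the barrier at B3LYP-D3(BJ)/def2-TZVP in eight of ten or more of these steps. On this step itself 5.5 kcal/mol with the median added gives 11.9 kcal/mol, 0.3 kcal/mol from the 12.2 kcal/mol at B3LYP-D3(BJ)/def2-TZVP: within that allowance.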